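How close do the two reacting ends of this chain stand at the transition state? The step as drawn is `C/[C:6](=[N:2]\C1CC1)[N-:3][N+:5]#[C:7]c1ccncc1>>C[c:6]1[n:2](C2CC2)[c:7](-c2ccncc2)[n:5][n:3]1`. The step drawn here, read from left to right, is a ring closure of an N-imidoyl nitrile imine to a 4H-1,2,4-triazole.

Read the left side along the chain. C7 carries the pyridine ring and is triply bonded to N5. N5 is joined to N3, and N3 to C6. C6 holds the methyl group and is double-bonded to N2, the nitrogen with the cyclopropyl group. N5 has a formal plus charge and N3 a formal minus charge. One bond forms, C7-N2. The product as drawn is a five-membered ring with both formal charges gone. The rest is a reshuffling of bonds already there: C6-N2 drops to a single bond, N3-C6 rises to a double bond, and C7-N5 goes from triple to double. Three things stay open. How far apart are C7 and N2 at the saddle point? How much of the reshuffling has happened by then? Does charge shift between the two ends on the way?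

The optimised saddle point, with a single imaginary frequency of 173i cm-1, has a C7-N2 distance of 2.44 Å at the transition state. The new ring bond ends up at a C7-N2 distance of 1.39 Å at the product end of the path. The bond orders are of Wiberg's kind, in the IAO basis and the charges are IAO charges, at B3LYP-D3(BJ)/def2-SVP. The new bond stands at a C7-N2 bond order of 0.20 at the transition state, and C7-N2 has made 13% of its change in bond order. The bonds of the chain carry a C6-N2 bond order of 1.70, an N3-C6 bond order of 1.13 and a C7-N5 bond order of 2.15. The transition state is early.

Charge comes next. The open chain holds N2 with a charge of -0.35 e at the reactant end of the path and C7 with a charge of 0.08 e. The saddle point holds N2 with a charge of -0.32 e at the transition state and C7 with a charge of 0.13 e.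

How high is the climb to that point? Unless something else is named, an energy here is a free energy (harmonic, 1 atm) at ωB97M-V/def2-TZVP on geometries from B3LYP-D3(BJ)/def2-SVP in the gas phase and a barrier is counted from the minimum at the reactant end of the path. Level after level on the same structures (the saddle point and the minima on both sides, from B3LYP-D3(BJ)/def2-SVP), the barrier in free energy (harmonic, 1 atm) above the minimum at the reactant end of the path in the gas phase reads 5.9 kcal/mol at B3LYP-D3(BJ)/def2-SVP, 5.9 kcal/mol at B3LYP-D3(BJ)/def2-TZVP, 7.2 kcal/mol at M06-2X/6-311+G(d,p), 7.8 kcal/mol at M06-2X/def2-TZVP and 5.1 kcal/mol at ωB97M-V/def2-TZVP. Does a surrounding solvent move that height? Going from the gas phase to the SMD (solvation model based on density) continuum model of acetonitrile at B3LYP-D3(BJ)/def2-SVP, in electronic energy, moves the barrier, counted from the reactant at its lowest located minimum, by 0.4 kcal/mol: the two values count as about the same. And where does the step end? The closed ring `Cc1nnc(-c2ccncc2)n1C1CC1` comes with a reaction energy of -52.5 kcal/mol in free energy (harmonic, 1 atm) between the minima at the two ends of the path at ωB97M-V/def2-TZVP//B3LYP-D3(BJ)/def2-SVP in the gas phase.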